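A: Two paths leave the same molecule, `C[Si](C)(C)O[C@H:1](C)/[CH:9]=[CH:2]\[CH:8]=[CH2:6]`, and they differ in the product they reach: `C[Si](C)(C)O/[C:1](C)=[CH:9]\[CH:2]=[CH:8]/[CH3:6]` on the ZZ-alkenes path, `C[Si](C)(C)O/[C:1](C)=[CH:9]/[CH:2]=[CH:8]\[CH3:6]` on the EZ-alkenes path.

B: What do the structures say about the bonds on each?

A: The list is the same for both. C1 carries the trimethylsilyloxy group, a methyl group and H1, and a diene runs from C9 through C2 and C8 to the methylene carbon C6. H1 crosses the five carbons C1, C9, C2, C8 and C6, from one end to the other. H1-C6 forms and H1-C1 breaks. C1-C9 rises to a double bond, and C2-C8 rises to a double bond. C9-C2 drops to a single bond, and C8-C6 drops to a single bond.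

B: Where do the two drawn products part, then?

A: At C1-C9. The two drawings swap the oxygen and the methyl group on C1.

B: Then three questions stay open. At each transition state, how far has H1 travelled between C1 and C6? How high is each barrier from the shared reactant? And what sets the two transition states apart?

A: Take the hydrogen. The bond orders are of Wiberg's kind, in the IAO basis, at B3LYP-D3(BJ)/def2-SVP. H1-C1 and H1-C6 are about equally far along at the ZZ-alkenes transition state.

B: And on the other path?

A: At the EZ-alkenes transition state, H1-C1 and H1-C6 are about equally far along.

B: Now the heights of the two barriers.

A: Barriers are counted from the reactant at its lowest located minimum; unless something else is named they are given in electronic energy, in the gas phase, at ωB97M-V/def2-TZVP//B3LYP-D3(BJ)/def2-SVP. In the computed profiles, going from the ZZ-alkenes path to the EZ-alkenes path lowers the barrier in electronic energy above the reactant at its lowest located minimum at ωB97M-V/def2-TZVP//B3LYP-D3(BJ)/def2-SVP in the gas phase by 1.2 kcal/mol, from 37.8 kcal/mol to 36.6 kcal/mol.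

B: Which path does that comparison name?

A: Set side by side, the EZ-alkenes path is favoured over the ZZ-alkenes path, of the paths computed.

B: How do the two transition states compare, bond by bond?

A: The two paths are about the same in the mean share of their change in bond order that the two forming and breaking bonds have made, the share of its change in bond order that H1-C6 has made, the share of its change in bond order that H1-C1 has made and the synchronicity, all at the transition state.

B: And where does each saddle point stand between reactant and product?

A: The transition state is central in both paths.

B: What about the two products, set against the reactant?

A: The calculation finds that the reaction energy in electronic energy between the separate, relaxed molecules of the two sides at ωB97M-V/def2-TZVP//B3LYP-D3(BJ)/def2-SVP in the gas phase on the ZZ-alkenes path, -7.0 kcal/mol, and that on the EZ-alkenes path, -6.3 kcal/mol, are about the same.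

B: How does the comparison of barriers look at the level of the geometries?

A: In the calculation, the barrier in electronic energy above the reactant at its lowest located minimum at B3LYP-D3(BJ)/def2-SVP in the gas phase on the ZZ-alkenes path, 32.9 kcal/mol, and that on the EZ-alkenes path, 32.3 kcal/mol, are about the same.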